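One group separates the two ketones: the dimethoxymethyl group of `COCC(=O)C(OC)OC` stands where `COCC(=O)c1ccncc1` carries a 4-pyridyl group. Each ketone meets the same partner, `[BH3-][NH3+]`, and the dimethoxymethyl case is drawn as `[BH3-:4][NH3+:5].COC[C:7](C(OC)OC)=[O:1]>>[BH2:4][NH2:5].COC[C@H:7](C(OC)OC)[OH:1]`. The 4-pyridyl case carries the same labels. Both hydrogens leave one molecule and arrive on the other: H4 passes from B4 to C7, and H5 passes from N5 to O1. The bonds H4-C7 and H5-O1 form, the bonds B4-H4 and H5-N5 break, and the C7-O1 bond drops to a single bond. The varied group sits directly on C7, an atom that gains a bond, and O1, the atom that takes up H5, is its neighbour.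

Two questions stand open. How high is the barrier in each member? And does a change on C7 reach only the hydrogen arriving at that atom, or also the other hydrogen, at the oxygen end of the carbonyl group?

What follows is electronic energy at ωB97M-V/def2-TZVP on geometries from B3LYP-D3(BJ)/def2-SVP in the gas phase wherever nothing else is named, with each barrier counted from the separated molecules. In the calculation, going from the 4-pyridyl member to the dimethoxymethyl member lowers the barrier in electronic energy above the separated molecules at ωB97M-V/def2-TZVP//B3LYP-D3(BJ)/def2-SVP in the gas phase by 1.5 kcal/mol, from 5.4 kcal/mol to 3.9 kcal/mol.

Each saddle point now needs reading one bond at a time. For that purpose, by bond order is meant the Wiberg bond order in the IAO basis, by charge the IAO charge, at B3LYP-D3(BJ)/def2-SVP. The transition state is early in both members. The optimised structure of the dimethoxymethyl member has lengths of 1.41 Å for H5-O1 and 1.41 Å for H4-C7 and 1.12 Å for H5-N5 and 1.36 Å for B4-H4 at the transition state of the dimethoxymethyl member. The 4-pyridyl member has lengths of 1.35 Å for H5-O1 and 1.40 Å for H4-C7 and 1.16 Å for H5-N5 and 1.37 Å for B4-H4 at the transition state of the 4-pyridyl member.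

Start at the atom that bears the group: C7 receives H4 from B4. What do H4-C7 and B4-H4 show when the two members are set side by side? The two members are about the same in the H4-C7 distance, the B4-H4 distance, the charge on H5, the charge on N5, the charge on B4, the charge on H4, the charge on C7 and the charge on O1, all at the transition state. Within each member, B4-H4 and H4-C7 are about equally far along at the transition state of the dimethoxymethyl member, and at the transition state of the 4-pyridyl member, B4-H4 and H4-C7 are about equally far along.

Then comes the second hydrogen, H5, in transit from N5 to O1, one atom away from the varied position. H5-O1 at the transition state of the 4-pyridyl member, 1.35 Å, is shorter than that bond at the transition state of the dimethoxymethyl member, 1.41 Å, and H5-N5 at the transition state of the 4-pyridyl member, 1.16 Å, is longer than that bond at the transition state of the dimethoxymethyl member, 1.12 Å. How do the bonds stand to one another inside the 4-pyridyl member? At the transition state of the 4-pyridyl member, H5-O1 and H5-N5 are about equally far along. At the transition state of the 4-pyridyl member, H5-O1 is less advanced than B4-H4, and at the transition state of the 4-pyridyl member, B4-H4 is further along than H5-N5.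

The step ends in the alcohol `COC[C@@H](O)C(OC)OC` or `COC[C@H](O)c1ccncc1`, each beside `BN`. For these two ends of the path, the reaction energy in electronic energy between the separate, relaxed molecules of the two sides at ωB97M-V/def2-TZVP//B3LYP-D3(BJ)/def2-SVP in the gas phase for the 4-pyridyl member, -24.8 kcal/mol, is higher than that for the dimethoxymethyl member, -26.1 kcal/mol. On the level of the geometries themselves, the barrier in electronic energy above the separated molecules at B3LYP-D3(BJ)/def2-SVP in the gas phase for the 4-pyridyl member, 0.1 kcal/mol, is higher than that for the dimethoxymethyl member, -2.7 kcal/mol.

Does the H5-O1 distance at the transition state go along with the barrier in this pair?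

In this pair the lower barrier in electronic energy above the separated molecules at ωB97M-V/def2-TZVP//B3LYP-D3(BJ)/def2-SVP in the gas phase goes with the longer H5-O1 distance at the transition state.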